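Question: for the step `Fc1c(F)c(F)c(/[CH:1]=[S+:4]/[O-:9])c(F)c1F.FC(F)(F)[C:8]#[CH:2]>>Fc1c(F)c(F)c([C@H:1]2[S:4][O:9][C:8](C(F)(F)F)=[CH:2]2)c(F)c1F`, what is "the barrier", and which numbers does its one saddle point carry?

Two bonds have to be made, C1-C2 and O9-C8, and as drawn none is broken outright. The double bond C1-S4 drops to a single bond, and the triple bond C2-C8 becomes a double bond. C1 carries the ring with five fluorine atoms, C8 carries the trifluoromethyl group, and C2 is the alkyne end that bears hydrogen. S4 stays joined to C1 and to O9, and the formal charges on S4 and O9 are gone in the product. The new ring runs C1, C2, C8, O9, S4 and back to C1. The transition state holds the reacting atoms in a ring of five atoms.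

As drawn, from left to right, this step is a 1,3-dipolar cycloaddition of a sulfine (a thiocarbonyl oxide) to an alkyne.

Three questions are open. How high does this saddle point stand? From which starting point is its height counted, the two molecules apart or the complex that they form? What do other levels give on the same structures?

Any height needs a convention, and here it is this: barriers are counted from the separated molecules; unless something else is named they are given in electronic energy, in the gas phase, at ωB97M-V/def2-TZVP//B3LYP-D3(BJ)/def2-SVP. The saddle point of this step carries a 19.4 kcal/mol barrier in electronic energy above the separated molecules at ωB97M-V/def2-TZVP//B3LYP-D3(BJ)/def2-SVP in the gas phase.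

Now the starting point. The two partners can also meet in a complex, and that minimum is a zero of its own. The same saddle point then carries a 22.0 kcal/mol barrier in electronic energy above the complex of the two partners at ωB97M-V/def2-TZVP//B3LYP-D3(BJ)/def2-SVP in the gas phase. The distance between the two zeros can be read at the level of the geometries too: counted from the complex of the two partners the barrier in electronic energy at B3LYP-D3(BJ)/def2-SVP in the gas phase is 5.1 kcal/mol higher than counted from the separated molecules. Keep basis-set superposition in mind: with a double-zeta basis, partners that sit close use each other's basis functions, so the complex and the saddle point both come out a few kcal/mol too low relative to the separated molecules.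

The second question concerns the level. The structures stay fixed from here on, and only the method that evaluates their energy is exchanged. What does each method give for the one saddle point? In the calculation, on the geometries optimised at B3LYP-D3(BJ)/def2-SVP, the saddle point's and those of the minima on both sides, the barrier in electronic energy above the separated molecules in the gas phase comes to 10.3 kcal/mol at B3LYP-D3(BJ)/def2-SVP, 17.0 kcal/mol at B3LYP/6-31G(d), 20.0 kcal/mol at M06-2X/def2-TZVP, 22.6 kcal/mol at ωB97X-D/def2-TZVP and 19.4 kcal/mol at ωB97M-V/def2-TZVP.

Each of the other levels can also be set against the level of the geometries itself. For the first of them, in electronic energy in the gas phase, the change from B3LYP-D3(BJ)/def2-SVP to B3LYP/6-31G(d)//B3LYP-D3(BJ)/def2-SVP raises the barrier, counted from the separated molecules, by 6.7 kcal/mol. Measured the same way, in electronic energy in the gas phase, the change from B3LYP-D3(BJ)/def2-SVP to M06-2X/def2-TZVP//B3LYP-D3(BJ)/def2-SVP raises the barrier, counted from the separated molecules, by 9.7 kcal/mol, and in electronic energy in the gas phase, the change from B3LYP-D3(BJ)/def2-SVP to ωB97X-D/def2-TZVP//B3LYP-D3(BJ)/def2-SVP raises the barrier, counted from the separated molecules, by 12.3 kcal/mol.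

Beyond the saddle point the path leads down to the closed ring of the product, `Fc1c(F)c(F)c([C@@H]2C=C(C(F)(F)F)OS2)c(F)c1F`.

The step has a reaction energy in electronic energy between the minima at the two ends of the path at ωB97M-V/def2-TZVP//B3LYP-D3(BJ)/def2-SVP in the gas phase that comes to -53.1 kcal/mol. The same path has a reaction energy in electronic energy between the minima at the two ends of the path at B3LYP-D3(BJ)/def2-SVP in the gas phase that comes to -60.2 kcal/mol.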